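Let us begin with what the forecaster had in front of it: the structures, the bonds that change, the level, the medium and the question. It had no number from the calculation: no length, no bond order, no energy. We write the step on the board as it was drawn: `COC[C:10]1=[CH:9][C@@:8]2(C)[N:4]=[N:7][C@@H:2]1[N:3]=[N:11]2>>COC[c:10]1[cH:2][n:7][n:4][c:8](C)[cH:9]1.[N:3]#[N:11]`.

The step drawn here, read from left to right, is a retro-Diels-Alder loss of dinitrogen from the bicyclic adduct of an azine and an alkyne.

Let us read the left side atom by atom. C2 and C8 are the two bridgeheads, and three two-atom bridges join them. One bridge runs through N3 and N11, one through N7 and N4, and one through C10 and C9. Each bridge carries a double bond as drawn. C8 bears a methyl group, C2 and C9 each bear a hydrogen, and C10 bears the methoxymethyl group. Two bonds break, C8-N11 and N3-C2. N3 and N11 leave as dinitrogen, and the other two bridges stay behind. The product on the right has one six-membered ring, and the methyl and methoxymethyl groups both sit on it.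

Now the reasoning from those structures alone. The forecaster reasoned that the ring should gain a great deal in the same motion that expels dinitrogen. The forecaster concluded that the step should be strongly exothermic. The forecaster inferred that the transition state should therefore come early. The forecaster judged that this loss of dinitrogen should be easy, and it guessed a figure for the barrier on those grounds. The forecaster expected both breaking bonds to be stretched from their single-bond lengths at the transition state, and it guessed a length for each. The forecaster reasoned that the methyl group on C8 should stabilise charge or radical character at that carbon. The forecaster expected C8-N11 to be slightly longer than N3-C2 for that reason.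

Now we turn to the optimised structures, and we take the bond at the methyl-bearing carbon to begin with. Here the calculation has C8-N11 at 1.53 Å at the reactant end of the path and C8-N11 at 1.71 Å at the transition state. The forecast of 2.05 Å for C8-N11 is 0.34 Å longer than the calculated value.

We move across the bicycle to the other bridgehead. The bond on the C2 side shows N3-C2 at 1.52 Å at the reactant end of the path and N3-C2 at 1.67 Å at the transition state. The forecast of 1.97 Å for N3-C2 is 0.30 Å longer than the calculated value. Side by side at the saddle point, C8-N11 at the transition state, 1.71 Å, is longer than N3-C2, 1.67 Å.

A length is one way of looking at a bond, and we can also ask about its bond order. Bond orders are Wiberg bond orders in the IAO basis and charges are IAO charges, at B3LYP-D3(BJ)/def2-SVP. For the two bonds that break, the bond order of C8-N11 at the transition state, 0.68, and that of N3-C2, 0.72, are about the same. What about the two nitrogen bridges? The departing pair carries a bond order of 2.20 for N11-N3 at the transition state, and the bridge that stays in the ring has a bond order of 1.82 for N7-N4. Now we walk around the ring. At the C8 end the optimised saddle point has a bond order of 1.03 for C8-N4 and a bond order of 1.08 for C8-C9. At the C2 end we read a bond order of 1.04 for C2-N7 and a bond order of 1.07 for C2-C10.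

How much of the change has happened by the saddle point? For the breaking bonds, C8-N11 has covered 24% of the way to its product bond order, and N3-C2 has covered 22% of the way to its product bond order. Taking the pair as one, the two breaking bonds have made 23% of their change in bond order on average. C8-N11 and N3-C2 are about equally far along at the transition state. Following the whole path, we see that along the path C8-N11 and N3-C2 change together. As for its overall form, the path runs in one stage. On the position of the saddle point, the blind forecast that the transition state would be early holds: the transition state is early.

That leaves the energies, so we fix the convention on the board. Unless something else is named, an energy here is an electronic energy at ωB97M-V/def2-TZVP on geometries from B3LYP-D3(BJ)/def2-SVP in the gas phase, and a barrier is counted from the minimum at the reactant end of the path. For the whole step, from the bicycle to the two products, the calculation has a reaction energy in electronic energy between the minima at the two ends of the path at ωB97M-V/def2-TZVP//B3LYP-D3(BJ)/def2-SVP in the gas phase that comes to -62.2 kcal/mol. For the climb itself, we arrive at a barrier of 2.1 kcal/mol in electronic energy above the minimum at the reactant end of the path at ωB97M-V/def2-TZVP//B3LYP-D3(BJ)/def2-SVP in the gas phase. The blind forecast of 12.0 kcal/mol for the barrier in electronic energy above the minimum at the reactant end of the path at ωB97M-V/def2-TZVP//B3LYP-D3(BJ)/def2-SVP in the gas phase lies 9.9 kcal/mol over the calculated value.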